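What is the barrier of this step, when the same saddle point seems to carry so many different numbers?

Start with the drawing, because the answer needs a step to be about. One partner, `[CH2:6]=[CH:8][C:1]1=[CH:2]CCC1`, is a five-membered carbon ring. Its ring carbon C1 carries a vinyl group, made of C8 and the methylene end C6, and a ring double bond joins C1 to C2, which bears a hydrogen. The other partner, `[S:3]=[CH:7]c1ncco1`, has a carbon-sulfur double bond. Its carbon C7 carries a hydrogen and a five-membered ring holding oxygen and nitrogen, while S3 carries nothing else. The reaction as drawn is `C1C[C:1]([CH:8]=[CH2:6])=[CH:2]C1.c1coc([CH:7]=[S:3])n1>>c1coc([C@@H:7]2[CH2:6][CH:8]=[C:1]3CCC[C@H:2]3[S:3]2)n1`.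

The step drawn here, read from left to right, is a hetero-Diels-Alder reaction of a diene with a thiocarbonyl compound.

Two bonds form, C6-C7 and C2-S3. C8-C1 rises to a double bond. C6-C8 drops to a single bond, C1-C2 drops to a single bond, and C7-S3 drops to a single bond. At the transition state the reacting atoms form a ring of six atoms, and its shape is exo.

How high is that saddle point, in which kind of energy, and counted from where? We need a frame: unless something else is named, barriers are counted from the separated molecules and given in electronic energy, in the gas phase, at ωB97M-V/def2-TZVP//B3LYP-D3(BJ)/def2-SVP. In that frame the step has a 4.6 kcal/mol barrier at ωB97M-V/def2-TZVP//B3LYP-D3(BJ)/def2-SVP in the gas phase, in electronic energy, above the separated molecules.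

Now take the kinds of energy in turn. Zero-point energy is the vibrational energy that a molecule keeps even in its lowest vibrational state. With that term included, the step has a 5.7 kcal/mol barrier at ωB97M-V/def2-TZVP//B3LYP-D3(BJ)/def2-SVP in the gas phase, in electronic energy with zero-point energy, above the separated molecules. Enthalpy comes next, with a 5.3 kcal/mol barrier at ωB97M-V/def2-TZVP//B3LYP-D3(BJ)/def2-SVP in the gas phase, in enthalpy, above the separated molecules. Free energy brings an 18.8 kcal/mol barrier at ωB97M-V/def2-TZVP//B3LYP-D3(BJ)/def2-SVP in the gas phase, in free energy (harmonic, 1 atm), above the separated molecules. Low modes can be treated another way, and that treatment shows a 19.7 kcal/mol barrier at ωB97M-V/def2-TZVP//B3LYP-D3(BJ)/def2-SVP in the gas phase, in free energy (low modes after Grimme, 1 atm), above the separated molecules. Changing the standard state, the harmonic treatment shows a 16.9 kcal/mol barrier at ωB97M-V/def2-TZVP//B3LYP-D3(BJ)/def2-SVP in the gas phase, in free energy (harmonic, 1 M), above the separated molecules. The low-mode treatment, with that same standard state, shows a 17.8 kcal/mol barrier at ωB97M-V/def2-TZVP//B3LYP-D3(BJ)/def2-SVP in the gas phase, in free energy (low modes after Grimme, 1 M), above the separated molecules.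

Then there is the starting point, since the two partners can also meet in a complex. How far apart do the two zeros lie? Counted from the complex of the two partners the barrier in electronic energy at B3LYP-D3(BJ)/def2-SVP in the gas phase is 5.1 kcal/mol higher than counted from the separated molecules. One caution: in a basis of this size each partner borrows the other's basis functions once the two are close, which lowers the complex and the transition state by a few kcal/mol against the separated molecules (basis-set superposition).

And what is the barrier from the complex itself? The calculation has a 6.5 kcal/mol barrier at ωB97M-V/def2-TZVP//B3LYP-D3(BJ)/def2-SVP in the gas phase, in electronic energy, above the complex of the two partners. From that same complex, free energy shows a 9.7 kcal/mol barrier at ωB97M-V/def2-TZVP//B3LYP-D3(BJ)/def2-SVP in the gas phase, in free energy (harmonic, 1 atm), above the complex of the two partners.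

Where does the step lead? The path ends on a -30.7 kcal/mol reaction energy at B3LYP-D3(BJ)/def2-SVP in the gas phase, in electronic energy, between the minima at the two ends of the path. It also carries a -38.7 kcal/mol reaction energy at ωB97M-V/def2-TZVP//B3LYP-D3(BJ)/def2-SVP in the gas phase, in electronic energy, between the minima at the two ends of the path.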